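Look first at what hangs on the atoms that will react in `Cl[C:9]#[N+:8][N-:6]c1ccccc1.c1coc([C:1]#[CH:2])c1>>Cl[c:9]1[n:8][n:6](-c2ccccc2)[cH:2][c:1]1-c1ccco1`. The three-atom unit of `Cl[C:9]#[N+:8][N-:6]c1ccccc1` runs C9, N8, N6. C9 carries a chlorine, N8 carries the formal positive charge and no group, and N6 carries the formal negative charge and a phenyl ring. The partner `c1coc([C:1]#[CH:2])c1` has a furan ring on C1, while C2 at the end of the triple bond carries a hydrogen. The two ends of the triple bond look different on paper, and so do the two ends of the three-atom unit. The two molecules can therefore meet in two orientations, and anyone planning this coupling has to ask which carbon ends up on which atom.

On the substituted carbon at carbon path, C9-C1 and N6-C2 form, giving `Cl[c:9]1[n:8][n:6](-c2ccccc2)[cH:2][c:1]1-c1ccco1`. There the furan ring stands on the ring carbon next to the chlorine-bearing carbon, and the ring hydrogen sits beside the phenyl-bearing nitrogen. On the substituted carbon at nitrogen path, the same two molecules line up the other way round: C9-C2 and N6-C1 form, giving `Clc1cc(-c2ccco2)n(-c2ccccc2)n1`. There the furan ring stands on the carbon bonded to the phenyl-bearing nitrogen, and the ring hydrogen sits next to the chlorine-bearing carbon. Each product has a new five-membered ring with its two nitrogens side by side, and the two products are isomers.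

The forecaster reasoned that N6 would be the electron-rich end of the three-atom unit because of the negative charge drawn on it. The forecaster reasoned that C9 would be electron-poor because of the chlorine and the positive nitrogen beside it. It thought that the furan would be a strong donor and that C2 would then be the nucleophilic carbon of the triple bond, with C1 the electrophilic one. The forecaster argued that pairing N6 with C1 and C9 with C2 would put the electron-rich end on the electrophilic carbon and the electron-poor end on the nucleophilic carbon. The forecaster expected that the substituted carbon at nitrogen path would have the lower barrier. It also guessed a size for the gap between the two barriers.

Unless something else is named, an energy here is an electronic energy at ωB97M-V/def2-TZVP on geometries from B3LYP-D3(BJ)/def2-SVP in the gas phase and a barrier is counted from the separated molecules. On the order of the two barriers, the blind forecast that the substituted carbon at nitrogen path would have the lower barrier holds: the barrier in electronic energy above the separated molecules at ωB97M-V/def2-TZVP//B3LYP-D3(BJ)/def2-SVP in the gas phase on the substituted carbon at carbon path, 5.2 kcal/mol, is higher than that on the substituted carbon at nitrogen path, 3.7 kcal/mol. The blind forecast of 3.0 kcal/mol for the gap by which the substituted carbon at nitrogen path would lie below the other, both barriers taken in electronic energy above the separated molecules at ωB97M-V/def2-TZVP//B3LYP-D3(BJ)/def2-SVP in the gas phase, came out 1.5 kcal/mol too large, which counts as a hit. In the calculation, the substituted carbon at nitrogen path is favoured over the substituted carbon at carbon path, of the paths computed, and the barrier in electronic energy above the separated molecules at ωB97M-V/def2-TZVP//B3LYP-D3(BJ)/def2-SVP in the gas phase of the substituted carbon at nitrogen path lies 1.5 kcal/mol below that of the substituted carbon at carbon path.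

Now the transition states themselves. By bond order is meant the Wiberg bond order in the IAO basis, by charge the IAO charge, at B3LYP-D3(BJ)/def2-SVP. How far along its path does each one sit? The transition state is early in both paths. The two paths are about the same in the mean share of their change in bond order that the two forming bonds have made, the charge on C9 and the charge on N6, all at the transition state.

Do the two new bonds keep pace with each other on each path? The synchronicity at the transition state of the substituted carbon at carbon path, 0.97, is larger than that at the transition state of the substituted carbon at nitrogen path, 0.67. For the path with the synchronicity closest to even, C9-C1 and N6-C2 are about equally far along at the transition state of the substituted carbon at carbon path.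

What do the carbons of the old triple bond look like at this point? Charge on them comes to -0.06 e on C1 at the transition state of the substituted carbon at carbon path and -0.19 e on C2. Across the fork, the same two carbons carry -0.20 e on C2 at the transition state of the substituted carbon at nitrogen path and -0.03 e on C1.

And where do the two paths end up? Both finish at the isomeric products drawn above: the reaction energy in electronic energy between the separate, relaxed molecules of the two sides at ωB97M-V/def2-TZVP//B3LYP-D3(BJ)/def2-SVP in the gas phase on the substituted carbon at nitrogen path, -116.5 kcal/mol, is higher than that on the substituted carbon at carbon path, -118.7 kcal/mol. A second pair of barriers stands beside these: the barrier in electronic energy above the separated molecules at B3LYP-D3(BJ)/def2-SVP in the gas phase on the substituted carbon at carbon path, 1.7 kcal/mol, is higher than that on the substituted carbon at nitrogen path, -0.7 kcal/mol.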